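Start with what the forecaster could see, and what it could not. It had the structures, the list of bonds that change, the level and the medium; it had no number from the calculation. You can read the same things off the drawing. The reactant is `CNOC`, written with labels as `C[NH:8][O:2][CH3:6]`. N8 carries H8, the oxygen O2 sits next to it, and C6 with H6 sits on the other side of O2. What must happen? N8-H8 breaks, C6-H6 breaks, and H8-H6 forms, so dihydrogen leaves. What stays is `[CH2-:6]/[O+:2]=[N:8]\C`, drawn with a positive formal charge on O2 and a negative one on C6. The five reacting atoms H8, N8, O2, C6 and H6 close a ring at the transition state.

How did the forecaster get from there to a barrier? The forecaster reasoned that both bonds to hydrogen would have to give way in one event. It reasoned that the new bond between the hydrogens would by then be only partly made. The forecaster thought the negative carbon beside the positive oxygen would be poorly stabilised, so it expected a product high above the reactant. It expected that this would push an already costly extrusion of dihydrogen up further. For such a climb the forecaster expected a late, product-like transition state. The two hydrogens should then already stand close to their separation in free dihydrogen, and the bond from C6 to H6 should be clearly stretched.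

Now to the calculation, and to geometry before energy. Where do the two hydrogens stand? The optimised saddle point has H8-H6 at 0.89 Å at the transition state, against H8-H6 at 0.76 Å at the product end of the path. On that distance, the blind forecast of 0.95 Å for H8-H6 at the transition state is 0.06 Å longer than the calculated value and counts as a hit. The next bond to look at is the one that C6 gives up. It starts as C6-H6 at 1.11 Å at the reactant end of the path, and at the top of the path you find C6-H6 at 1.84 Å at the transition state. The forecast of 1.55 Å for C6-H6 is 0.29 Å shorter than the calculated value. The third bond, for completeness, goes from N8-H8 at 1.03 Å at the reactant end of the path to N8-H8 at 1.63 Å at the transition state.

How far along is each bond? A word on terms is needed here: by bond order is meant the Wiberg bond order in the IAO basis, by charge the IAO charge, at B3LYP-D3(BJ)/def2-SVP. With that settled, H8-H6 stands at 68% of its change in bond order at the transition state, and C6-H6 stands at 73% of its change in bond order. For the nitrogen side, N8-H8 stands at 70% of its change in bond order. In the calculation on average the three forming and breaking bonds stand at 70% of their change in bond order. As to the position of the saddle point, the blind forecast that the transition state would be late holds: this is a late transition state.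

That leaves the height. Keep the convention in mind: what follows is electronic energy at ωB97M-V/def2-TZVP on geometries from B3LYP-D3(BJ)/def2-SVP in the gas phase wherever nothing else is named, with each barrier counted from the minimum at the reactant end of the path. How high is the climb? The computed path shows an 81.6 kcal/mol barrier in electronic energy above the minimum at the reactant end of the path at ωB97M-V/def2-TZVP//B3LYP-D3(BJ)/def2-SVP in the gas phase. For this last item, the blind forecast of 82.0 kcal/mol for the barrier in electronic energy above the minimum at the reactant end of the path at ωB97M-V/def2-TZVP//B3LYP-D3(BJ)/def2-SVP in the gas phase lies 0.4 kcal/mol over the calculated value and counts as a hit.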